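Exam question: follow the step `CC[C:3](C(=[OH+])/[CH:1]=[CH:5]/c1ccccc1)=[CH2:4]>>CC[C+:3]1C(O)=[CH:1][C@H:5](c2ccccc2)[CH2:4]1` along its path, naming the bonds that change, the place and height of the transition state, and how far the bond change has come there.

Answer: C3 carries an ethyl group and is double-bonded to C4, a methylene end. On its other side C3 is joined to the carbon that bears the protonated oxygen. That carbon also holds C1, which is double-bonded to C5, and C5 carries the phenyl group. Read along the chain, C4, C3, the oxygen-bearing carbon, C1 and C5 make a run of five carbons, and C4 and C5 are its two terminal atoms. The formal positive charge is drawn on the oxygen.

On the right of the arrow, C4-C5 forms and closes the ring. C4-C3 drops to a single bond, and C1-C5 drops to a single bond, as does the carbon-oxygen bond, while the bond between C1 and the oxygen-bearing carbon rises to a double bond. The drawn product holds a five-membered ring. In it the oxygen belongs to a hydroxyl group, the formal positive charge stands on C3, which keeps its ethyl group, and C5 keeps its phenyl group.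

The step drawn here, read from left to right, is a Nazarov cyclisation.

The path runs in one stage.

Two conventions apply to all that comes next. Unless something else is named, an energy here is an electronic energy at B3LYP-D3(BJ)/def2-SVP in the gas phase, and a barrier is counted from the minimum at the reactant end of the path. Charges are IAO charges and bond orders are Wiberg bond orders in the IAO basis.

The bond to watch along the path is C4-C5, the new link between the methylene end and the phenyl-bearing carbon. At 24% of the stretch of the path in which the bonds change the electronic energy at B3LYP-D3(BJ)/def2-SVP in the gas phase is 11.9 kcal/mol above the minimum at the reactant end of the path, with C4-C5 at 2.48 Å (bond order 0.13).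

Where does the transition state lie? The transition state comes at 55% of the stretch of the path in which the bonds change.

How high does it stand? The calculation gives a barrier of 18.1 kcal/mol in electronic energy above the minimum at the reactant end of the path at B3LYP-D3(BJ)/def2-SVP in the gas phase. Beside it stands a barrier of 15.9 kcal/mol in electronic energy above the minimum at the reactant end of the path at ωB97M-V/def2-TZVP//B3LYP-D3(BJ)/def2-SVP in the gas phase.

How far has the bond change come at that point? Judged by how far the bond change has come at the transition state, 47% (under 40% early, over 60% late), the transition state is central; the per cent of the stretch says where it lies on the way, which is another measure.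

The next place to look is C4-C5 again. At 74% of the stretch of the path in which the bonds change the electronic energy at B3LYP-D3(BJ)/def2-SVP in the gas phase is 11.8 kcal/mol above the minimum at the reactant end of the path, with C4-C5 at 1.72 Å (bond order 0.81).

At 74% of that stretch the path is not yet at its end: the energy there lies 8.9 kcal/mol above the minimum at the product end of the path. The step comes out with a 2.9 kcal/mol reaction energy in electronic energy between the minima at the two ends of the path at B3LYP-D3(BJ)/def2-SVP in the gas phase.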